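In `C[Si](C)(C)O[C@@H:7]1[CH2:6][O:9][C:5]1=O>>C[Si](C)(C)O[CH:7]=[C:5]=O.[CH2:6]=[O:9]`, a trimethylsilyloxy group sits on C7, and C7 stands directly next to the carbonyl carbon C5.

The step drawn here, read from left to right, is a [2+2] cycloreversion of a beta-lactone to a ketene and a carbonyl compound.

C7 carries that group through an oxygen atom, and it also carries one hydrogen and two ring bonds; it is the one stereocentre of the reactant as drawn. The silicon atom bears three methyl groups and is joined to C7 through that oxygen. The ring of the lactone has four members, three carbons and one oxygen. From C7 it runs through the methylene carbon C6 to the ring oxygen O9, then on to C5 and back to C7. C5 bears the exocyclic oxygen by a double bond and is joined by single bonds to O9 and C7. C6 carries two hydrogens and no other substituent. The silicon atom, its methyl groups and the oxygen that links them to C7 lie outside the bonds that change.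

Four ring bonds are involved, and each of them changes. C7-C6 breaks. O9-C5 breaks. C7-C5 rises to a double bond. C6-O9 rises to a double bond. The ring is lost, and one molecule gives two. In the ketene, C7 bears its hydrogen, the trimethylsilyloxy group and a double bond to C5, and it is a stereocentre no longer. C5 now bears two double bonds, one to C7 and one to its carbonyl oxygen. The second product is formaldehyde, in which C6 bears its two hydrogens and a double bond to O9.

Both barriers count from the reactant at its lowest located minimum, at B3LYP-D3(BJ)/def2-SVP in the gas phase, with geometries and harmonic frequencies of that level; in this class one molecule passes through the saddle point. The energy that vibrations keep at absolute zero, the zero-point energy, differs between starting point and saddle point: that difference is added. This reaction's barrier: 53.7 kcal/mol in electronic energy, 50.1 kcal/mol with zero-point energy; the correction is -3.6 kcal/mol. 166 reactions counted for the class: a median correction of -3.0 kcal/mol, four in five between -3.5 kcal/mol and -2.6 kcal/mol. Among these reactions a correction of -3.0 kcal/mol brought the electronic barrier to the one with zero-point energy, within a margin of 0.5 kcal/mol, in at least four cases in five. Here: 50.7 kcal/mol with the median correction, 50.1 kcal/mol by the calculation: 0.6 kcal/mol apart, outside the margin.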